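`C[C:5]1=[C:7](c2cccnc2)[CH2:6][C:9](=O)[O:2][CH2:3]1`

Begin with what the drawing alone can vouch for. A methyl group sits on C5 and a pyridine ring sits on C7, and these two carbons carry the ring's double bond. Next to C7 stands the methylene carbon C6, and next to C5 the methylene carbon C3. C9 is the carbonyl carbon of an ester group, bonded to C6 and to the ring oxygen O2, and O2 is bonded to C3. The drawn ester is a six-membered ring. What does the reaction ask of it? As drawn it reads `C[C:5]1=[C:7](c2cccnc2)[CH2:6][C:9](=O)[O:2][CH2:3]1>>C[C:5]([C:7](c1cccnc1)=[CH2:6])=[CH2:3].O=[C:9]=[O:2]`.

As drawn, from left to right, this step is a retro-hetero-Diels-Alder loss of carbon dioxide from a 3,6-dihydro-2-pyranone to a diene.

The drawing also fixes the bookkeeping. C6-C9 breaks and C3-O2 breaks, which makes two bonds lost from the ring. C6-C7 rises to a double bond, C5-C3 rises to a double bond, and C7-C5 drops to a single bond. O2-C9 rises to a double bond in the carbon dioxide that leaves. So much is certain, and it is all that is certain. The drawing leaves open how high the path climbs, where its top lies, and whether the two breaking bonds move together. The last of these questions needs a measure: by bond order is meant the Wiberg bond order in the IAO basis.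

What might one say from the structures alone? The forecaster reasoned that the electrons would reorganize around a cyclic array, so it expected a single transition state with no intermediate. The forecaster thought that C3-O2 would be the weaker bond of the two. Its cleavage should develop positive character at C3 and spread it through C5 onto C7. The pyridine ring and the methyl group should stabilize that character a little. Cleavage of C6-C9 would instead place negative character on the allylic fragment, and the pyridine ring should support that less well. The forecaster concluded that C3-O2 should stretch ahead of C6-C9. On the height, the forecaster reasoned that conjugation with the pyridine ring would stabilize the diene only a little, and it judged the climb from that. The forecaster expected the transition state to sit roughly midway along the bond changes.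

Those are expectations, and each one needs checking against the path itself. The energies need a convention: barriers are counted from the minimum at the reactant end of the path; unless something else is named they are given in electronic energy, in the gas phase, at B3LYP-D3(BJ)/def2-SVP.

The two bonds to watch are the ones that break. At 23% of the stretch of the path in which the bonds change the electronic energy at B3LYP-D3(BJ)/def2-SVP in the gas phase is 28.1 kcal/mol above the minimum at the reactant end of the path, with C6-C9 at 1.55 Å (bond order 0.90), C3-O2 at 1.90 Å (0.65).

Where, then, does the top lie? The transition state lies at 52% of the stretch of the path in which the bonds change.

And how high is it? The step has a barrier of 37.9 kcal/mol in electronic energy above the minimum at the reactant end of the path at B3LYP-D3(BJ)/def2-SVP in the gas phase. Beside it stands a barrier of 44.2 kcal/mol in electronic energy above the minimum at the reactant end of the path at ωB97M-V/def2-TZVP//B3LYP-D3(BJ)/def2-SVP in the gas phase. The blind forecast of 38.0 kcal/mol for the barrier in electronic energy above the minimum at the reactant end of the path at B3LYP-D3(BJ)/def2-SVP in the gas phase came out 0.1 kcal/mol too high, which counts as a hit.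

A height leaves open how the two bonds share the change, and that has to be asked separately. Do they move as one? C3-O2 reaches half of its change at 38% of the stretch of the path in which the bonds change, and C6-C9 reaches half of its change at 64% of that stretch. The top of the path needs the same check. At the transition state, C3-O2 is further along than C6-C9. On the sequence: the blind forecast that C3-O2 would change before C6-C9 along the path holds: along the path C6-C9 lags behind C3-O2. For the position of the saddle point, the forecast that the transition state would be central holds: judged by how far the bond changes have come, the transition state is central.

How many stages does the path have? The forecast that the path would run in one stage holds: the path runs in one stage.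

A sceptic wants to see the far side of the top as well, since one point on a slope is worth checking against the summit. The same two bonds remain the thing to look at there. At 73% of the stretch of the path in which the bonds change the electronic energy at B3LYP-D3(BJ)/def2-SVP in the gas phase is 32.3 kcal/mol above the minimum at the reactant end of the path, with C6-C9 at 1.97 Å (bond order 0.34), C3-O2 at 2.43 Å (0.07). The point at 73% of that stretch is not the path's end: its energy stands 32.4 kcal/mol above the minimum at the product end of the path. The calculation gives a -0.1 kcal/mol reaction energy in electronic energy between the minima at the two ends of the path at B3LYP-D3(BJ)/def2-SVP in the gas phase.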